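`C[C:8](=[CH:1][CH-:10][N+:3](C1CC1)=[CH2:2])[CH3:9]>>C[C:8](/[CH:1]=[CH:10]\[N:3](C1CC1)[CH3:2])=[CH2:9]`

`C[C:8](=[CH:1][CH-:10][N+:3](c1ccc([N+](=O)[O-])cc1)=[CH2:2])[CH3:9]>>C[C:8](/[CH:1]=[CH:10]\[N:3](c1ccc([N+](=O)[O-])cc1)[CH3:2])=[CH2:9]`

Each of the two reactions drawn here, read from left to right, is a [1,6] shift of hydrogen from a methyl group, cis to the dipole on the far carbon of the vinyl group, to the methylene end of a vinyl azomethine ylide, giving an N-methyl-1-aminodiene.

Both reactions share one reacting skeleton, a chain of six heavy atoms running C9, C8, C1, C10, N3, C2, and the same bond changes take place along it. C9 is a methyl carbon on C8, which carries a further methyl group outside the reacting chain. C8 is double-bonded to C1, C10 bears the formal negative charge, and N3 bears the formal positive charge and is double-bonded to the methylene carbon C2. H9 passes from one end of the chain to the other: the H9-C9 bond breaks and the H9-C2 bond forms. Along the chain, C9-C8 rises to a double bond, C8-C1 drops to a single bond, C1-C10 rises to a double bond and N3-C2 drops to a single bond, and both formal charges disappear.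

The one group that changes is the substituent on N3. In the cyclopropyl member it is a three-membered carbon ring joined through one ring carbon; in the 4-nitrophenyl member it is a benzene ring with a nitro group at the position opposite N3. This group therefore sits directly on an atom of the chain, at one end of the N3-C2 bond and next to C2, the carbon that receives H9. Each product is a neutral aminodiene with C9 as a terminal methylene and C2 as a methyl group on N3, its C1-C10 double bond drawn with C8 and N3 cis.

The zero of both barriers is the reactant at its lowest located minimum; no structure is optimised anew for either level: the geometries are those of B3LYP-D3(BJ)/def2-SVP; at 1.0 kcal/mol or less a gap counts as too close to call; the barriers are given in electronic energy, in the gas phase.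

At M06-2X/def2-TZVP one finds a barrier of 7.1 kcal/mol for the cyclopropyl member and of 6.0 kcal/mol for the 4-nitrophenyl member, a gap of 1.1 kcal/mol with the 4-nitrophenyl member as the lower.

The barriers at ωB97M-V/def2-TZVP are 5.9 kcal/mol for the cyclopropyl member and 5.6 kcal/mol for the 4-nitrophenyl member; at 0.3 kcal/mol apart the two are too close to call.

With the change of level the cyclopropyl member's barrier moves by -1.2 kcal/mol and the 4-nitrophenyl member's by -0.4 kcal/mol; the gap, the 4-nitrophenyl member's barrier less the cyclopropyl member's, goes from -1.1 kcal/mol to -0.3 kcal/mol: a move of 0.8 kcal/mol.

For the 41 pairs counted in this class, which 49 reactions make up, the median size of a barrier's move is 0.4 kcal/mol, that of a gap's move 0.3 kcal/mol; 0.6 kcal/mol or less is the move of eight gaps in ten; among the 22 pairs with a called gap at M06-2X/def2-TZVP the order is the same at ωB97M-V/def2-TZVP for 21, the other way round for none and too close to call for 1; this pair is one of those counted.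

Should a further pair of this class come up, take the gap at M06-2X/def2-TZVP as the estimate of the gap at ωB97M-V/def2-TZVP, usually to within 0.6 kcal/mol; a single barrier moves further, though by less than twice as much: 0.4 kcal/mol in the median against 0.3 kcal/mol; these numbers leave aside how near either level comes to the truth.

With 0.8 kcal/mol, the move of this pair's gap lies beyond the allowance of 0.6 kcal/mol; the pair's order, called at M06-2X/def2-TZVP, comes too close to call at ωB97M-V/def2-TZVP.

How often such an estimate holds was counted on some computed cases of the class; for further cases it may hold less often.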